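Bonds to track, read off `O=[c:2]1[o:5][c:3](-c2ccccc2)[n:1][n:8]1-c1ccncc1>>O=[C:2]=[O:5].c1ccc([C:3]#[N+:1][N-:8]c2ccncc2)cc1`: C3-O5 and N8-C2 are the two that break, and no new bond forms between atoms that start apart.

The step drawn here, read from left to right, is a loss of carbon dioxide from a 1,3,4-oxadiazol-2(3H)-one to a nitrile imine.

Left side first. The reactant is a single five-membered ring, and going round it the atoms are C2, O5, C3, N1 and N8, with N8 closing back onto C2. C2 carries a carbonyl oxygen outside the ring; that oxygen has no label and stays on C2 throughout. O5 is the ring oxygen, bonded to C2 and C3 and to nothing else. C3 carries a phenyl group. N1 has no substituent, only its two ring neighbours, C3 and N8. N8 carries a pyridine ring, attached through the carbon para to that ring's own nitrogen.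

Now the cuts. C3-O5 breaks at O5 and N8-C2 breaks at C2, which leaves O5 attached to C2 alone and opens the ring into two separate fragments. The bond joining N1 and N8 stays in place, and so do the links to the phenyl group and the pyridine ring.

What is new on the right: C2-O5 rises to a double bond, giving C2 two double bonds, one to O5 and one to the carbonyl oxygen, and that fragment is carbon dioxide. The other fragment is an open chain of C3, N1 and N8. C3 bears the phenyl group and a triple bond to N1, N1 bears a formal plus charge, and N8 bears a formal minus charge and the pyridine ring.

Counted from the reactant at its lowest located minimum; in this class one molecule passes through the saddle point; all at B3LYP-D3(BJ)/def2-SVP in the gas phase, the geometries and harmonic frequencies too.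

Zero-point energy is what a molecule's vibrations keep at absolute zero; a barrier takes in its change from starting point to saddle point.

In electronic energy 52.8 kcal/mol, with zero-point energy 49.5 kcal/mol: this reaction's correction comes to -3.3 kcal/mol.

Over 83 counted reactions of the class: a median of -3.3 kcal/mol, -3.6 kcal/mol to -3.0 kcal/mol for four in five.

For a further reaction of the class: its electronic barrier less 3.3 kcal/mol, margin 0.3 kcal/mol: enough in at least four of five counted reactions.

Here: 52.8 kcal/mol less 3.3 kcal/mol leaves 49.5 kcal/mol, against 49.5 kcal/mol computed: 0.0 kcal/mol apart, inside the margin.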